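`COC(=O)C[C@@:6]1(C)[CH2:7][C:9](=O)[O:8]1`

A methyl group and a methylene carrying a methyl ester sit on C6 in `COC(=O)C[C@@:6]1(C)[CH2:7][C:9](=O)[O:8]1>>COC(=O)C[C:6](C)=[CH2:7].O=[C:9]=[O:8]`. As drawn, from left to right, this step is a loss of carbon dioxide from a beta-lactone ([2+2] cycloreversion to an alkene).

C6 bears no hydrogen. Its four bonds go to that methyl group, that side-chain methylene, C7 and O8, and the drawing marks it as a stereocentre. The ring has four members: C6, C7, C9 and O8. C7 is a plain methylene with two hydrogens, bonded to C6 on one side and to C9 on the other. C9 is the carbonyl carbon of the lactone, with a double bond to its outer oxygen and a single bond to O8. O8 is the ring oxygen, and it links C9 back to C6. The side-chain ester stands one carbon away from C6, outside the ring, and its atoms appear unchanged on both sides of the arrow.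

One molecule goes in and two come out. Two ring bonds break, and they lie opposite each other in the ring. C7-C9 joins the methylene to the carbonyl carbon, and it breaks. C6-O8 joins the substituted carbon to the ring oxygen, and it breaks as well. C7-C6 rises to a double bond in `[CH2:7]=[C:6](C)CC(=O)OC`, where C6 bears the methyl group and the ester-bearing methylene and is no longer a stereocentre, and C7 is a terminal methylene end. O8-C9 rises to a double bond in `O=[C:9]=[O:8]`, carbon dioxide, where C9 bears two oxygens.

Barriers from the reactant at its lowest located minimum, in electronic energy, in the gas phase, on geometries optimised at B3LYP-D3(BJ)/def2-SVP. The barrier of this step: 34.8 kcal/mol at B3LYP/def2-SVP; 33.4 kcal/mol at B3LYP-D3(BJ)/def2-SVP; the move, -1.4 kcal/mol. The 166 steps of its class computed alike show -0.8 kcal/mol in the median for that change, eight of ten between -1.3 kcal/mol and -0.5 kcal/mol: this step lies under the lower end of that span. What to allow for on a next step of this class computed alike: 0.5 kcal/mol around the barrier at B3LYP/def2-SVP with the class's median added, as in eight of ten or more of these steps. For this step the sum did not come within the allowance: 34.0 kcal/mol, 0.6 kcal/mol from its barrier at B3LYP-D3(BJ)/def2-SVP.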